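What happens in this step, `C[C:7](/[CH:10]=[CH:11]\[CH:5]=[C:8](\[N+](=O)[O-])[CH:4]=[CH2:9])=[CH2:2]>>C/[C:7]1=[CH:10]/[CH:11]=[CH:5]\[C:8]([N+](=O)[O-])=[CH:4]/[CH2:9][CH2:2]1`, and how high is its barrier?

Let us begin with the groups on the chain as drawn. C7 carries a methyl group and is doubly bonded to the methylene end C2. C8 carries a nitro group and is singly bonded to C4, and C4 is doubly bonded to the other methylene end, C9. Neither methylene end carries a group of its own. Now compare the two sides of the drawing. The one new bond is C9-C2, which closes the chain. The drawn product holds a ring of eight carbon atoms. Along the chain, C7-C2, C11-C10, C8-C5 and C9-C4 each drop to a single bond, and C10-C7, C5-C11 and C4-C8 each rise to a double bond.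

As drawn, from left to right, this step is an 8 pi electrocyclic ring closure of an octatetraene. The overall barrier would be counted from the lowest conformer of the tetraene; the reactant end of the computed path is a coiled form of the chain that lies above that conformer, so a height counted from that end is smaller and is not the overall barrier of the reaction.

Some questions are open now. How close are the two methylene ends at the saddle point? How far have the bonds along the chain shifted there? Does charge move at either end?

Take the distance. The optimised transition state has C9-C2 measuring 2.36 Å at the transition state, beside C9-C2 measuring 1.53 Å at the product end of the path.

Before we go on to bond orders, a word on terms: by bond order is meant the Wiberg bond order in the IAO basis, by charge the IAO charge, at B3LYP-D3(BJ)/def2-SVP. The saddle point shows C9-C2 with a bond order of 0.27 at the transition state, and C9-C2 has covered 23% of the way to its product bond order.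

What about the bonds drawn double in the reactant? The calculation has C7-C2 with a bond order of 1.54 at the transition state and C11-C10 with a bond order of 1.52. The same structure also has C8-C5 with a bond order of 1.46 and C9-C4 with a bond order of 1.58.

And the bonds drawn single in the reactant? Here the same structure has C10-C7 with a bond order of 1.29 at the transition state, C5-C11 with a bond order of 1.34 and C4-C8 with a bond order of 1.28.

Now the charges at the two ends. One end shows C9 with a charge of -0.24 e at the reactant end of the path, beside C9 with a charge of -0.24 e at the transition state. The other shows C2 with a charge of -0.25 e at the reactant end of the path, beside C2 with a charge of -0.24 e at the transition state.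

Where between reactant and product does this structure lie? The saddle point is early.

We can now turn to energies, and for these, unless the sentence names something else, read every energy as electronic energy at ωB97M-V/def2-TZVP on geometries from B3LYP-D3(BJ)/def2-SVP in the gas phase and every barrier as measured from the minimum at the reactant end of the path. How high is the step? The calculation arrives at a barrier that comes to 4.6 kcal/mol in electronic energy above the minimum at the reactant end of the path at ωB97M-V/def2-TZVP//B3LYP-D3(BJ)/def2-SVP in the gas phase.

Where does the step end? The path closes with a reaction energy that comes to -27.8 kcal/mol in electronic energy between the minima at the two ends of the path at ωB97M-V/def2-TZVP//B3LYP-D3(BJ)/def2-SVP in the gas phase.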